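Start with what you can read off the drawing: `C/[N+:1]([CH2-:4])=[CH:5]/C.C[C:2](C)=[CH:6]C(F)F>>C[N:1]1[CH2:4][C@H:6](C(F)F)[C:2](C)(C)[C@@H:5]1C`. The dipole carries a methyl group on N1, a methylene end at C4 and a methyl group on C5. On the alkene, C2 bears two methyl groups, and C6 bears one hydrogen and the difluoromethyl group. Now replace that group by nitro, and the alkene becomes `C[C:2](C)=[CH:6][N+](=O)[O-]`. Where does the change sit? It sits on C6, an atom that gains a bond. C4-C6 forms there, C5-C2 forms at the other end of the alkene, and a ring of five atoms closes.

What would you have expected from these structures alone? The forecaster reasoned that the barrier would depend chiefly on how electron-poor the alkene was. It expected the nitro group to pull electron density out of the double bond and to spread the charge developing at C6 onto its oxygens. The forecaster judged that the difluoromethyl group would withdraw only inductively. The forecaster concluded that the nitro member would have the lower barrier by a gap it guessed in advance.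

Energies are given in electronic energy at ωB97M-V/def2-TZVP//B3LYP-D3(BJ)/def2-SVP in the gas phase and a barrier is counted from the separated molecules, unless something else is named. The members are compared by their exo transition states, and the endo ones are left out. The blind forecast that the nitro member would have the lower barrier holds: the barrier in electronic energy above the separated molecules at ωB97M-V/def2-TZVP//B3LYP-D3(BJ)/def2-SVP in the gas phase for the difluoromethyl member, 1.5 kcal/mol, is higher than that for the nitro member, -2.3 kcal/mol. On the size of the difference, the blind forecast of 7.0 kcal/mol for the gap by which the nitro member would lie below the other, both barriers taken in electronic energy above the separated molecules at ωB97M-V/def2-TZVP//B3LYP-D3(BJ)/def2-SVP in the gas phase, came out 3.2 kcal/mol too large. Between the two members, the barrier in electronic energy above the separated molecules at ωB97M-V/def2-TZVP//B3LYP-D3(BJ)/def2-SVP in the gas phase of the nitro member lies 3.8 kcal/mol below that of the difluoromethyl member.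

What do you find at each transition state? By bond order is meant the Wiberg bond order in the IAO basis, at B3LYP-D3(BJ)/def2-SVP. The transition state is early in both members. The varied group stands on C6. The next bond to ask about is C4-C6. The share of its change in bond order that C4-C6 has made at the transition state of the nitro member, 13%, is smaller than that at the transition state of the difluoromethyl member, 24%. And what of the bond at the other end of the alkene? The share of its change in bond order that C5-C2 has made at the transition state of the difluoromethyl member, 25%, and that at the transition state of the nitro member, 23%, are about the same. Within the difluoromethyl member, C5-C2 and C4-C6 are about equally far along at the transition state of the difluoromethyl member. Now take the two forming bonds as a pair: the mean share of their change in bond order that the two forming bonds have made at the transition state of the nitro member, 18%, is smaller than that at the transition state of the difluoromethyl member, 24%. How evenly do they change? The synchronicity at the transition state of the nitro member, 0.71, is smaller than that at the transition state of the difluoromethyl member, 0.97.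

Where does the step end? The reaction energy in electronic energy between the separate, relaxed molecules of the two sides at ωB97M-V/def2-TZVP//B3LYP-D3(BJ)/def2-SVP in the gas phase for the difluoromethyl member, -72.7 kcal/mol, and that for the nitro member, -72.1 kcal/mol, are about the same.

Does the share of change made by C4-C6 go along with the barrier here?

In this pair the lower barrier in electronic energy above the separated molecules at ωB97M-V/def2-TZVP//B3LYP-D3(BJ)/def2-SVP in the gas phase goes with the smaller share of its change in bond order that C4-C6 has made at the transition state.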